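`COC(=O)C[N+:3](=[CH2:9])[O-:4].C1C[CH:2]=[CH:6]O1>>COC(=O)C[N:3]1[CH2:9][C@H:2]2CCO[C@H:6]2[O:4]1`

`C=CC[N+:3](=[CH2:9])[O-:4].C1C[CH:2]=[CH:6]O1>>C=CC[N:3]1[CH2:9][C@H:2]2CCO[C@H:6]2[O:4]1`

As drawn, from left to right, either reaction is a 1,3-dipolar cycloaddition of a nitrone to an alkene.

The single change between the two structures sits on N3: the (methoxycarbonyl)methyl member carries a (methoxycarbonyl)methyl group there, and the allyl member carries an allyl group. The (methoxycarbonyl)methyl group links N3 through a methylene carbon to an ester group; the allyl group links N3 through a methylene carbon to a terminal carbon-carbon double bond. Each nitrone has a formally positive N3, double-bonded to the methylene end C9 and single-bonded to O4, which bears the formal negative charge. The alkene is the same in both reactions: a five-membered ring of four carbons and one oxygen, with a double bond between C2 and C6 and with C6 attached to the ring oxygen. In each reaction C9-C2 forms and O4-C6 forms. C9-N3 drops to a single bond, and C2-C6 drops to a single bond. N3 itself forms no new bond: the varied group stands on an atom next to C9 and O4, the two nitrone atoms that receive the new bonds. Each product holds a new five-membered ring of N3, C9, C2, C6 and O4, fused to the original ring, with which it shares C2 and C6. C6 bears both O4 and the ring oxygen, and N3 is neutral and carries the varied group.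

The zero of both barriers is the separated molecules; both levels use one set of geometries, optimised at B3LYP-D3(BJ)/def2-SVP; no lower barrier is named where the two lie within 1.0 kcal/mol; the numbers compared are electronic energies in the gas phase.

At B3LYP-D3(BJ)/def2-SVP the calculation gives 3.5 kcal/mol for the (methoxycarbonyl)methyl member and 5.8 kcal/mol for the allyl member; between the two lies a gap of 2.3 kcal/mol, the (methoxycarbonyl)methyl member being the lower.

The barriers at B3LYP-D3(BJ)/def2-TZVP are 8.5 kcal/mol for the (methoxycarbonyl)methyl member and 10.2 kcal/mol for the allyl member; the (methoxycarbonyl)methyl member's is the lower by 1.7 kcal/mol.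

From B3LYP-D3(BJ)/def2-SVP to B3LYP-D3(BJ)/def2-TZVP the (methoxycarbonyl)methyl member's barrier moves by +5.0 kcal/mol and the allyl member's by +4.4 kcal/mol; taken as the allyl member's barrier less the (methoxycarbonyl)methyl member's, the gap is +2.3 kcal/mol at B3LYP-D3(BJ)/def2-SVP and +1.7 kcal/mol at B3LYP-D3(BJ)/def2-TZVP, a move of 0.6 kcal/mol.

For the 436 pairs counted in this class, which 554 reactions make up, a barrier's move has a median size of 5.5 kcal/mol, a gap's move one of 0.5 kcal/mol, and eight of ten gaps move by no more than 1.0 kcal/mol; 321 of the pairs have a gap that is called at B3LYP-D3(BJ)/def2-SVP: at B3LYP-D3(BJ)/def2-TZVP the order is kept in 289 of these, turned round in 2 and too close to call in 30; this pair is one of those counted.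

Where a further pair of the class comes in, the gap at B3LYP-D3(BJ)/def2-SVP stands for the gap at B3LYP-D3(BJ)/def2-TZVP, give or take 1.0 kcal/mol in eight cases of ten; a barrier by itself moves by 5.5 kcal/mol in the median, at least twice as far as a gap (0.5 kcal/mol); these numbers are on the change of level alone, not on how true either level is.

For this pair the gap's move is 0.6 kcal/mol: within the 1.0 kcal/mol that covers eight cases of ten; the pair's order holds: the (methoxycarbonyl)methyl member has the lower barrier at B3LYP-D3(BJ)/def2-SVP and at B3LYP-D3(BJ)/def2-TZVP.

How often such an estimate holds was counted on some computed cases of the class; for further cases it may hold less often.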